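Which groups sit on the reacting atoms of `C[O:4][C@:6](C)(N)[C@@H:2](N)[OH:9]>>C[O:4][C@@H:2](N)[C@:6](C)(N)[OH:9]`? C6 carries a methoxy group through O4, a methyl group and an amino group; its neighbour C2 carries a hydroxyl group through O9, an amino group and a hydrogen. The steps classed with this one are steps that start from one molecule, taken from two public data sets and computed anew; they share one pattern of bonds with it: two carbon-oxygen bonds form and two carbon-oxygen bonds break. Membership goes by the changing bonds and by which of them share an atom, not by what else the molecule bears; the largest member has 9 non-hydrogen atoms.

What is this molecule? The reactant is a neutral open chain, and the product is an isomer of it. Both carbons carry four different substituents in the reactant, and the drawing fixes the configuration at each.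

Which bonds change? C6-O4 breaks and C2-O9 breaks. C6-O9 forms and C2-O4 forms. Each of the four changing bonds joins one of these two carbons to one of these two oxygens.

What is new in the product? In `C[O:4][C@@H:2](N)[C@:6](C)(N)[OH:9]` the methoxy group stands on C2, with an amino group and a hydrogen, and the hydroxyl group stands on C6, with a methyl group and an amino group.

What do the reacting atoms form at the saddle point? There C2, O4, C6 and O9 form a ring of four atoms.

Geometries from B3LYP-D3(BJ)/def2-SVP; on them electronic energies in the gas phase, barriers from the minimum at the reactant end of the path. Between M06-2X/def2-TZVP and ωB97M-V/def2-TZVP this step's barrier moves by -5.1 kcal/mol: from 77.8 kcal/mol to 72.7 kcal/mol. The class's own record, 127 steps computed alike: a median move of -5.4 kcal/mol, eight of ten from -6.3 kcal/mol to -3.8 kcal/mol: this step lies inside that span. For a next step computed alike expect the barrier at ωB97M-V/def2-TZVP within 1.6 kcal/mol of its barrier at M06-2X/def2-TZVP plus the class's median: in the class itself that held for eight of ten or more of the steps. If nothing is added, this step's barrier at M06-2X/def2-TZVP is 5.1 kcal/mol off the one at ωB97M-V/def2-TZVP; with the median added the sum reads 72.4 kcal/mol and misses by 0.3 kcal/mol: within the allowance. This step belongs to the 127 steps counted.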